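`CC[C:8]#[N+:9][N-:3]/[C:6](C)=[N:1]/C(C)C`

Start with what hangs on the chain. C8, the carbon at one end of the triple bond to N9, carries an ethyl group. C6 carries a methyl group and sits between N3 and N1. N1, the nitrogen at the other end of the chain, carries an isopropyl group. N9 bears the formal positive charge and N3 the formal negative charge, and the two stand side by side in the chain.

The step as drawn is `CC[C:8]#[N+:9][N-:3]/[C:6](C)=[N:1]/C(C)C>>CC[c:8]1[n:9][n:3][c:6](C)[n:1]1C(C)C`. The step drawn here, read from left to right, is a ring closure of an N-imidoyl nitrile imine to a 4H-1,2,4-triazole.

Reading the two sides, the open chain runs C8, N9, N3, C6, N1, and the ring closes when its two ends join: C8-N1 forms. The product has a five-membered ring of three nitrogens and two carbons, and it keeps the ethyl, methyl and isopropyl groups. On the left C8-N9 is drawn as a triple bond, C6-N1 as a double bond and N3-C6 as a single bond; on the right all three stand inside the ring. The isopropyl group stays on N1, which means the new bond is made at a nitrogen that carries that group and is also bonded to C6.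

Two conventions apply to the numbers that come. Unless something else is named, barriers are counted from the minimum at the reactant end of the path and given in electronic energy, in the gas phase, at B3LYP-D3(BJ)/def2-SVP. The charges are IAO charges and the bond orders are of Wiberg's kind, in the IAO basis. The path runs in one stage.

Where does the transition state lie? The transition state lies at 12% of the stretch of the path in which the bonds change.

How high is the climb to it? The calculation gives a barrier of 3.9 kcal/mol in electronic energy above the minimum at the reactant end of the path at B3LYP-D3(BJ)/def2-SVP in the gas phase, beside a barrier of 2.7 kcal/mol in electronic energy above the minimum at the reactant end of the path at ωB97M-V/def2-TZVP//B3LYP-D3(BJ)/def2-SVP in the gas phase.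

How far has the new bond come at the transition state? At the transition state the forming bond stands at 10% of its change in bond order; under 40% counts as early and over 60% as late, so it is early; the per cent of the stretch measures something else, the place on the way.

C8 with its ethyl group and N1 with its isopropyl group are the two atoms to watch along the path. In the calculation, once 25% of the stretch of the path in which the bonds change lies behind, the electronic energy at B3LYP-D3(BJ)/def2-SVP in the gas phase has come to 3.4 kcal/mol above the minimum at the reactant end of the path; C8-N1 measures 2.38 Å (bond order 0.26).

Where on the path does C8-N1 reach the midpoint of its change? C8-N1 is half changed at 56% of the stretch of the path in which the bonds change.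

Look once more at C8 and N1, the two ring atoms joined by the new bond. Once 96% of the stretch of the path in which the bonds change lies behind, the electronic energy at B3LYP-D3(BJ)/def2-SVP in the gas phase has come to 36.7 kcal/mol below the minimum at the reactant end of the path; C8-N1 measures 1.50 Å (bond order 1.10).

At 96% of that stretch the path is not yet at its end: the energy there lies 18.3 kcal/mol above the minimum at the product end of the path. The calculation gives a reaction energy of -55.0 kcal/mol in electronic energy between the minima at the two ends of the path at B3LYP-D3(BJ)/def2-SVP in the gas phase.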